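`C1CC1[N+:1](=[CH2:7])[O-:3].CCN(C)[C:6]#[N:9]`

Let us start with the ring of five reacting atoms and walk round it on the board: C7, N1, O3, C6, N9, and back to C7. Here is the step as drawn: `C1CC1[N+:1](=[CH2:7])[O-:3].CCN(C)[C:6]#[N:9]>>CCN(C)[C:6]1=[N:9][CH2:7][N:1](C2CC2)[O:3]1`. In the left-hand molecule, C7 is a methylene end joined by a double bond to N1. N1 carries the cyclopropyl group and the formal positive charge, and O3, bonded to N1, carries the formal negative charge. In the partner, C6 and N9 share a triple bond, and C6 also holds a nitrogen that bears an ethyl group and a methyl group.

The step drawn here, read from left to right, is a 1,3-dipolar cycloaddition of a nitrone to a cyano group.

Now we read the ring across the arrow. On the right, C7 is bonded to N9 and O3 is bonded to C6, while N1 stays joined to both C7 and O3, so a new ring closes. Two bonds form, C7-N9 and O3-C6. C7-N1 drops to a single bond. N9-C6, a triple bond on the left, is drawn as a double bond on the right. Two matters stay open on our board: the place of the transition state on the path, and the order in which the two new bonds change.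

We fix our terms before any number goes up. The setting, unless another is named: electronic energy, B3LYP-D3(BJ)/def2-SVP, the gas phase, with a barrier measured from the complex of the two partners. The charges are IAO charges and the bond orders are of Wiberg's kind, in the IAO basis.

We put a finger on C7 and N9, then on O3 and C6: the point at 3% of the stretch of the path in which the bonds change has an electronic energy at B3LYP-D3(BJ)/def2-SVP in the gas phase of 6.5 kcal/mol above the complex of the two partners, with 2.63 Å for C7-N9 (bond order 0.05), 2.49 Å for O3-C6 (0.07).

Where does the transition state lie? The transition state lies at 52% of the stretch of the path in which the bonds change. In the calculation, its height is a barrier of 16.1 kcal/mol above the complex of the two partners, in electronic energy at B3LYP-D3(BJ)/def2-SVP in the gas phase. Beside that we write a barrier of 17.5 kcal/mol above the complex of the two partners, in electronic energy at ωB97M-V/def2-TZVP//B3LYP-D3(BJ)/def2-SVP in the gas phase.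

How far have the two forming bonds come at that saddle point? At the transition state the two forming bonds stand, on average, at 36% of their change in bond order; under 40% counts as early and over 60% as late, so it is early; the per cent of the stretch measures something else, the place on the way. At the transition state, C7-N9 and O3-C6 are about equally far along.

Do C7-N9 and O3-C6 change together or one after the other? Along the path C7-N9 and O3-C6 change together. C7-N9 reaches half of its change at 61% of the stretch of the path in which the bonds change, and O3-C6 reaches half of its change at 64% of that stretch. Along the path the bonds change in one stage.

Now we return to C7 and N9, and to O3 and C6, on the other side of the saddle point: the point at 99% of the stretch of the path in which the bonds change has an electronic energy at B3LYP-D3(BJ)/def2-SVP in the gas phase of 18.5 kcal/mol below the complex of the two partners, with 1.50 Å for C7-N9 (bond order 0.97), 1.44 Å for O3-C6 (0.95).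

The path goes on beyond the point at 99% of that stretch: the energy there is still 6.9 kcal/mol above the minimum at the product end of the path. Over the whole path, the calculation arrives at a -25.4 kcal/mol reaction energy between the minima at the two ends of the path, in electronic energy at B3LYP-D3(BJ)/def2-SVP in the gas phase.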